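The bonds to make and break stand in `COC(=O)[C:1]1=[CH:2][C@H:5]2[C:8](=O)[O:11][C@@H:10]1[CH:9]=[C:7]2C>>COC(=O)[c:1]1[cH:2][cH:5][c:7](C)[cH:9][cH:10]1.O=[C:8]=[O:11]`: no atom pair gains a bond that it lacked, and C5-C8 and C10-O11 are lost. As drawn, from left to right, this step is a retro-Diels-Alder loss of carbon dioxide from the bicyclic adduct of a 2-pyrone and an alkyne.

The reactant `COC(=O)C1=C[C@H]2C(=O)O[C@@H]1C=C2C` is a bicyclic lactone: a six-membered carbon ring spanned by a two-atom bridge. In the labelled drawing, `COC(=O)[C:1]1=[CH:2][C@H:5]2[C:8](=O)[O:11][C@@H:10]1[CH:9]=[C:7]2C`, that bridge runs from C5 through the carbonyl carbon C8 and the oxygen O11 to C10. Two further links join C5 and C10: one through C2 and C1, which share a double bond, and one through C7 and C9, which also share a double bond. C5 and C10 each carry one hydrogen. C1, bonded to C10, bears the methyl ester group; C7, bonded to C5, bears a methyl group. Two molecules stand on the product side. With C5-C8 and C10-O11 gone, C8, its carbonyl oxygen and O11 leave as carbon dioxide, `O=[C:8]=[O:11]`, in which C8-O11 rises to a double bond. The six remaining ring carbons make up the benzene ring of `COC(=O)[c:1]1[cH:2][cH:5][c:7](C)[cH:9][cH:10]1`, with the ester group on C1 and the methyl group on C7, opposite each other across the ring. C5-C2, C5-C7, C1-C10 and C10-C9 gain double-bond character, and C2-C1 and C7-C9, drawn double in the reactant, become bonds of that benzene ring.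

Both levels are run on one set of geometries, from B3LYP-D3(BJ)/def2-SVP; the comparison is of electronic energies in the gas phase; reaction energies are differences between the separate, relaxed molecules of the two sides. At B3LYP/def2-SVP this step's reaction energy is -51.5 kcal/mol; at B3LYP-D3(BJ)/def2-SVP it is -46.0 kcal/mol: a shift of +5.5 kcal/mol. In this class, with 367 steps counted, shifts run from +5.4 kcal/mol to +6.4 kcal/mol in eight cases of ten, with a median of +5.7 kcal/mol; this step, one of those counted, lies inside that span. Given a further step of the class, add 5.7 kcal/mol to its reaction energy at B3LYP/def2-SVP to estimate the one at B3LYP-D3(BJ)/def2-SVP, usually to within 0.7 kcal/mol, that span's farthest reach from its median; it is the shift's spread that the margin measures: how near either level comes to the true value is another matter. Applied to this step, the rule turns -51.5 kcal/mol into -45.8 kcal/mol (plus 5.7 kcal/mol); the calculation at B3LYP-D3(BJ)/def2-SVP has -46.0 kcal/mol; the difference, 0.2 kcal/mol, is inside the margin.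

How often such an estimate holds was counted on some computed cases of the class; for further cases it may hold less often.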